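The case at hand starts from a ketene, `O=[C:4]=[CH:3]Cl`, a chain of three heavy atoms with a chlorine at its end: an oxygen doubly bonded to C4, and C4 doubly bonded to C3, which carries the chlorine and one hydrogen. C4 bears nothing else, as its two double bonds use all four of its valences. The other partner, `CC(C)(C)OC[CH:8]=[O:2]`, is an aldehyde. C8 is the aldehyde carbon, doubly bonded to O2, and it carries one hydrogen and a methylene group. That methylene group is joined to an ether oxygen, and the ether oxygen to a tert-butyl group. None of the atoms of this ether chain bears a label, and none of its bonds changes.

The reaction as drawn is `O=[C:4]=[CH:3]Cl.CC(C)(C)OC[CH:8]=[O:2]>>CC(C)(C)OC[C@H:8]1[C@H:3](Cl)[C:4](=O)[O:2]1`. The product `CC(C)(C)OC[C@@H:8]1[O:2][C:4](=O)[C@H:3]1Cl` holds a four-membered lactone ring. Its ring atoms are C8, C3, C4 and O2, in that order, and O2 is bonded back to C8. Two bonds form: C3-C8 forms between the chlorine-bearing carbon and the aldehyde carbon, and C4-O2 forms between the central ketene carbon and the aldehyde oxygen. C3-C4 drops to a single bond and C8-O2 drops to a single bond. No bond breaks as drawn: C3 stays bonded to C4 and C8 stays bonded to O2.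

The product side can be checked atom by atom. C3 has four single bonds, to chlorine, hydrogen, C4 and C8. C8 also has four single bonds, to hydrogen, the methylene group, O2 and C3. O2 has two single bonds, to C8 and C4. C4 has one double bond, to the oxygen outside the ring, and single bonds to C3 and O2. C3 and C8 are the two stereocentres of the product as drawn. The drawings give no energy, and that has to come from the calculation. How high is the barrier to this step?

No structure was relaxed in a solvent: each number there rests on single points at the gas-phase geometries and is set against the gas phase; energies are electronic, at B3LYP-D3(BJ)/def2-SVP, the barrier counted from the complex of the two partners; 0.5 kcal/mol or less counts as about the same. The calculation assigns this step a barrier of 20.8 kcal/mol in the gas phase. The conductor-like model lowers the barrier by 2.6 kcal/mol in acetonitrile and lowers it by 1.3 kcal/mol in toluene. SMD lowers the barrier by 3.9 kcal/mol in acetonitrile and lowers it by 2.1 kcal/mol in toluene. The two continuum models part most for acetonitrile: SMD gives a barrier 1.3 kcal/mol lower than the conductor-like model. By charge is meant the IAO charge. The labelled atoms are the central ketene carbon C4, the chlorine-bearing carbon C3, the aldehyde carbon C8 and the aldehyde oxygen O2; C3-C8 forms, C4-O2 forms, C3-C4 drops to a single bond and C8-O2 drops to a single bond. At the transition state the labelled atoms bear about as much charge, signs aside, as at the reactant end of the path: within 0.10 e. Of every 100 of the 8,461 steps computed alike whose labelled atoms bear about as much charge, signs aside, at the transition state, within 0.10 e, acetonitrile in the conductor-like model lowers the barrier in 54, leaves it about the same in 33 and raises it in 13: this step is one of the 54 with the lower barrier; in SMD acetonitrile lowers this step's barrier.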